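Let us start with what the forecaster had on the board: the structures, the bonds that change, the level, the medium and the question asked. Every number from the calculation stayed out of its view. We draw the reaction as it stands: `c1ccc([N-:5][N+:1]#[CH:9])cc1.C[CH:2]=[CH2:7]>>C[C@H:2]1[CH:9]=[N:1][N:5](c2ccccc2)[CH2:7]1`. As drawn, from left to right, this step is a 1,3-dipolar cycloaddition of a nitrile imine to an alkene. Partner A is `[CH:9]#[N+:1][N-:5]c1ccccc1`, which bears N1, N5 and C9, and partner B is `[CH2:7]=[CH:2]C`, which bears C2 and C7.

Reading the drawing, N5 carries the phenyl group, N1 is bonded to it, and C9 is the terminal carbon bonded to N1. On the other molecule, C2 carries the methyl group and C7 is the methylene end. C9-C2 forms, N5-C7 forms, and C2-C7 drops to a single bond. The drawn product is a five-membered ring with a double bond between C9 and N1.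

Now let us follow the forecaster through these structures. The forecaster reasoned that the barrier would come from distorting the linear dipole and the alkene toward the bent ring. It reasoned that losing conjugation at the phenyl-bearing nitrogen would add to that cost. The forecaster judged partner A a reactive dipole and partner B a decent partner for it. The forecaster thought the phenyl group would temper that reactivity.

For the distances, the forecaster reasoned that the methyl group would raise the donor character of the alkene and help C9 engage C2. It reasoned that C9 would have the larger coefficient for bonding. The forecaster expected N5-C7 to be the longer distance because the phenyl ring would shield the nitrogen end. The forecaster reasoned that both forming bonds would still be long at the transition state, and that a strongly exothermic reaction would have its transition state early.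

We turn to the optimised saddle point and begin at the carbon end of the dipole. The optimised structure has C9-C2 at 2.30 Å at the transition state. The forecast of 2.25 Å for C9-C2 is 0.05 Å shorter than the calculated value and counts as a hit. At the nitrogen end, the calculation has N5-C7 at 2.47 Å. The forecast of 2.55 Å for N5-C7 is 0.08 Å longer than the calculated value and counts as a hit. For scale, we write beside them C9-C2 at 1.52 Å at the product end of the path and N5-C7 at 1.47 Å.

Distances are one measure, and bonding is another, so we need a word on terms: by bond order is meant the Wiberg bond order in the IAO basis, by charge the IAO charge, at B3LYP-D3(BJ)/def2-SVP. At the saddle point we read a bond order of 0.26 for C9-C2 at the transition state and a bond order of 0.19 for N5-C7. Beside them on the board go a bond order of 2.12 for C9-N1, a bond order of 1.69 for C2-C7 and a bond order of 1.42 for N1-N5. C9-C2 has covered 26% of the way to its product bond order, and N5-C7 has covered 19% of the way to its product bond order. The two forming bonds have made 23% of their change in bond order on average. The same structure carries a synchronicity of 0.86 at the transition state. The blind forecast that the transition state would be early holds: the transition state is early. Along the path the bonds change in one stage.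

Let us sketch the frontier orbitals next. On our orbital ladder we mark the HOMO of partner A at -5.9 eV at B3LYP-D3(BJ)/def2-SVP and the LUMO of partner A at -1.5 eV at B3LYP-D3(BJ)/def2-SVP. Next to them go the HOMO of partner B at -7.0 eV at B3LYP-D3(BJ)/def2-SVP and the LUMO of partner B at 0.4 eV at B3LYP-D3(BJ)/def2-SVP. The gap from the HOMO of partner A to the LUMO of partner B at B3LYP-D3(BJ)/def2-SVP, 6.3 eV, is larger than the gap from the HOMO of partner B to the LUMO of partner A at B3LYP-D3(BJ)/def2-SVP, 5.5 eV.

Energies take the last corner of the board. Unless something else is named, an energy here is an electronic energy at ωB97M-V/def2-TZVP on geometries from B3LYP-D3(BJ)/def2-SVP in the gas phase and a barrier is counted from the complex of the two partners. For the whole step we write a reaction energy of -64.4 kcal/mol between the minima at the two ends of the path, in electronic energy at ωB97M-V/def2-TZVP//B3LYP-D3(BJ)/def2-SVP in the gas phase. For the climb to the saddle point, the calculation gives a barrier of 11.7 kcal/mol above the complex of the two partners, in electronic energy at ωB97M-V/def2-TZVP//B3LYP-D3(BJ)/def2-SVP in the gas phase. The blind forecast of 13.0 kcal/mol for the barrier in electronic energy above the complex of the two partners at ωB97M-V/def2-TZVP//B3LYP-D3(BJ)/def2-SVP in the gas phase lies 1.3 kcal/mol over the calculated value and counts as a hit.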